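The reacting atoms of `COC(=O)c1ccc(/[N:5]=[CH:4]/[C:2](C(F)(F)F)=[N+:8]=[N-:7])cc1>>COC(=O)c1ccc(-[n:5]2[cH:4][c:2](C(F)(F)F)[n:8][n:7]2)cc1` form an open chain, and the groups on it can be read off the drawing. At one end stands N5, the imine nitrogen, which bears an aryl group: a benzene ring carrying a methyl ester group para to N5. Next comes C4, the imine carbon, which bears one hydrogen and is joined to N5 by a double bond and to C2 by a single bond. C2 bears the trifluoromethyl group and is the carbon of the diazo unit. That unit continues through N8, drawn with a formal positive charge, to the terminal N7, drawn with a formal negative charge. As drawn, from left to right, this step is a ring closure of an alpha-diazoimine to a 1,2,3-triazole.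

The chain N5, C4, C2, N8, N7 holds five atoms, and its two ends, N5 and N7, share no bond in the reactant. The step joins them: N5-N7 forms, between the imine nitrogen and the terminal nitrogen of the diazo unit. No bond is drawn as breaking. Within the chain, N5-C4 and C2-N8 drop to single bonds and C4-C2 rises to a double bond. The product `COC(=O)c1ccc(-[n:5]2[cH:4][c:2](C(F)(F)F)[n:8][n:7]2)cc1` contains a new five-membered ring of three nitrogens and two carbons, and its drawing has no formal charges. In that ring N5 bears the aryl group, C4 its hydrogen and C2 the trifluoromethyl group, while N7 and N8 bear no substituent.

One level throughout, B3LYP-D3(BJ)/def2-SVP, geometries and harmonic frequencies included; 298.15 K, an ideal gas at 1 atm; in this class one molecule passes through the saddle point; each barrier is taken from the minimum at the reactant end of the path. From electronic to Gibbs free energy a barrier adds three changes: zero-point energy, thermal enthalpy, and entropy times minus the temperature. This step's barrier is 6.0 kcal/mol in electronic energy and 6.4 kcal/mol in free energy: a correction of +0.4 kcal/mol. +1.2 kcal/mol is the entropy term by itself: translation and nearly all rotation of the single molecule carry through to the saddle point unchanged. A median correction of +0.8 kcal/mol comes from 39 counted steps of the class; the range +0.2 kcal/mol to +1.1 kcal/mol covers four of five; the step told here lies inside that range. Expect a further step's barrier in free energy to be its electronic barrier plus 0.8 kcal/mol, with a margin of 0.6 kcal/mol, as in at least four of five counted steps of the class. For this step the sum is 6.8 kcal/mol, the computed barrier 6.4 kcal/mol: a gap of 0.4 kcal/mol, inside the margin.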